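We begin with what the forecaster could see: the structures, the bonds that change, the level and the medium. It saw no number from any calculation. So let us put on the board what it had in front of it: `C[S@@:1](=[O:8])[C@:5](C)(C=O)[CH3:6]>>C[S:1][OH:8].C[C:5](C=O)=[CH2:6]`. As drawn, from left to right, this step is a sulfoxide syn elimination.

Let us read the drawing slowly. S1 carries a methyl group, O8 and C5. C5 carries no hydrogen; its four partners are S1, a methyl group, the aldehyde group and C6, the methyl carbon that holds H6. On the right, H6-O8 forms, H6-C6 breaks and C5-S1 breaks, and C6-C5 rises to a double bond while S1-O8 drops to a single bond. We follow the s-cis path: the non-reacting carbonyl group on C5 has its oxygen on the same side of its bond to C5 as the forming double bond C6-C5.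

What does a mind do with this, given only the drawing? The forecaster reasoned that two features on C5 should bring the barrier below that of a plain alkyl sulfoxide. A fully substituted carbon should flatten early as its bond to sulfur stretches. The aldehyde group should conjugate with the forming double bond, and the forecaster thought it should also stabilize a partly cationic or radicaloid center on that carbon, a mistake in the cationic case, since an aldehyde withdraws electrons and destabilizes an adjacent positive charge. The forecaster judged the hydrogen on a simple methyl to be not especially acidic, and it reasoned that the hydrogen transfer would not be strongly driven. It expected a barrier somewhat below that of an unactivated sulfoxide pyrolysis.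

Then the geometry. The forecaster expected C5-S1 to stretch well beyond its resting length, since that bond should be long and weak. H6-C6 should stand near the midpoint of its transfer. The forecaster judged the transition state central overall, with one coordinate well advanced and the other near its midpoint.

Now we turn to the calculation, and to the height of the climb. The level is ωB97M-V/def2-TZVP//B3LYP-D3(BJ)/def2-SVP in the gas phase and the energies are given in electronic energy, unless something else is named; a barrier is counted from the reactant at its lowest located minimum. The calculation gives a barrier in electronic energy above the reactant at its lowest located minimum at ωB97M-V/def2-TZVP//B3LYP-D3(BJ)/def2-SVP in the gas phase that comes to 31.1 kcal/mol. The blind forecast of 27.0 kcal/mol for the barrier in electronic energy above the reactant at its lowest located minimum at ωB97M-V/def2-TZVP//B3LYP-D3(BJ)/def2-SVP in the gas phase was 4.1 kcal/mol too low. For the whole step we write down a reaction energy of 14.8 kcal/mol in electronic energy between the separate, relaxed molecules of the two sides at ωB97M-V/def2-TZVP//B3LYP-D3(BJ)/def2-SVP in the gas phase.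

Next we walk along the path itself. The path runs in one stage. At the carbon that gives up the hydrogen, the optimised structures have H6-C6 at 1.10 Å at the reactant end of the path and H6-C6 at 1.28 Å at the transition state. The forecast of 1.36 Å for H6-C6 was 0.08 Å too long, which counts as a hit. At the sulfur end we find C5-S1 at 1.95 Å at the reactant end of the path and C5-S1 at 2.62 Å at the transition state. The forecast of 2.38 Å for C5-S1 was 0.24 Å too short. The oxygen that takes up the hydrogen has H6-O8 at 1.34 Å and H6-O8 at 0.98 Å at the product end of the path.

For the electrons we need one more convention on the board: by bond order is meant the Wiberg bond order in the IAO basis, by charge the IAO charge, at B3LYP-D3(BJ)/def2-SVP. Sulfur shows a charge of 1.00 e on S1 at the reactant end of the path and a charge of 0.64 e on S1 at the transition state. Its oxygen shows a charge of -0.85 e on O8 at the reactant end of the path and a charge of -0.67 e on O8 at the transition state. The travelling hydrogen shows a charge of 0.15 e on H6 at the reactant end of the path and a charge of 0.23 e on H6 at the transition state.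

How far have the bonds come at the saddle point? There we read an H6-O8 bond order of 0.36, an H6-C6 bond order of 0.53 and a C5-S1 bond order of 0.26. The new double bond has a C6-C5 bond order of 1.32. Along the path H6-C6 and H6-O8 change together. H6-O8 stands at 43% of its change in bond order at the transition state, and H6-C6 stands at 46% of its change in bond order. C5-S1 stands at 66% of its change in bond order. The three forming and breaking bonds have made 52% of their change in bond order on average. The blind forecast that the transition state would be central holds: the saddle point is central.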